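A: Here is the step as drawn: `[H]/N=[C:9](/[N:4]=[C:2]=[CH:8]C)[CH3:6]>>N=[C:9]=[CH2:6].C[CH2:8][C:2]#[N:4]`. C9 carries three groups: a nitrogen with its hydrogen, doubly bonded to C9; the methyl group C6, which holds H6; and N4. N4 is doubly bonded to C2, C2 is doubly bonded to C8, and C8 carries one hydrogen and a methyl group.

B: And on the right of the arrow?

A: Two molecules. In one, C9 keeps its nitrogen and is doubly bonded to C6. In the other, C2 and N4 make up a cyano group, and C8 holds the former H6.

B: Which bonds change, then?

A: C8-H6 forms, while C6-H6 breaks and C9-N4 breaks. C6-C9 rises to a double bond, C8-C2 drops to a single bond, and N4-C2 is drawn as a triple bond on the right.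

B: What path does H6 take from C6 to C8?

A: At the saddle point the reacting atoms form a ring of six atoms: H6, C6, C9, N4, C2 and C8.

B: What is open, then? How high is that saddle point, and how far does the number differ from one level to the next?

A: The saddle point and the minima on both sides were optimised at B3LYP-D3(BJ)/def2-SVP, and the other levels are single points on those geometries. The level is B3LYP-D3(BJ)/def2-SVP in the gas phase and the energies are given in electronic energy, unless something else is named; a barrier is counted from the minimum at the reactant end of the path. For this step the calculation finds a 53.4 kcal/mol barrier in electronic energy above the minimum at the reactant end of the path at B3LYP-D3(BJ)/def2-SVP in the gas phase.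

B: And the other two levels?

A: One single point yields a 54.8 kcal/mol barrier in electronic energy above the minimum at the reactant end of the path at B3LYP/def2-SVP//B3LYP-D3(BJ)/def2-SVP in the gas phase. The other yields a 56.6 kcal/mol barrier in electronic energy above the minimum at the reactant end of the path at M06-2X/def2-TZVP//B3LYP-D3(BJ)/def2-SVP in the gas phase.

B: Now the reaction energies, in the same order of levels?

A: The step comes out with a 5.3 kcal/mol reaction energy in electronic energy between the minima at the two ends of the path at B3LYP-D3(BJ)/def2-SVP in the gas phase. Next comes a 5.6 kcal/mol reaction energy in electronic energy between the minima at the two ends of the path at B3LYP/def2-SVP//B3LYP-D3(BJ)/def2-SVP in the gas phase. Then there is a 0.9 kcal/mol reaction energy in electronic energy between the minima at the two ends of the path at M06-2X/def2-TZVP//B3LYP-D3(BJ)/def2-SVP in the gas phase.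

B: What are the shifts in the barrier against the level of the geometry?

A: Going from B3LYP-D3(BJ)/def2-SVP to B3LYP/def2-SVP//B3LYP-D3(BJ)/def2-SVP, in electronic energy in the gas phase, raises the barrier, counted from the minimum at the reactant end of the path, by 1.4 kcal/mol.

B: And for the remaining level?

A: Going from B3LYP-D3(BJ)/def2-SVP to M06-2X/def2-TZVP//B3LYP-D3(BJ)/def2-SVP, in electronic energy in the gas phase, raises the barrier, counted from the minimum at the reactant end of the path, by 3.3 kcal/mol.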